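In `C/[N:5]=[N+:2](\C)[N-:7]C(=O)C(F)(F)F.C1COC([C:9]#[CH:8])O1>>C[N:5]1[N:2](C)[N:7](C(=O)C(F)(F)F)[C:9](C2OCCO2)=[CH:8]1`, N5 carries a methyl group, N2 in the middle carries a methyl group and the positive charge, and N7 carries the negative charge and a trifluoroacetyl group. On the alkyne, C8 carries a hydrogen, and C9 carries a five-membered ring with two oxygens, joined through the carbon between them. The two new bonds are N5-C8 and N7-C9, so the end of the nitrogen chain with the methyl group meets the end of the alkyne with the hydrogen. As drawn, N5-N2 drops to a single bond and C8-C9 goes from a triple bond to a double bond. The product holds a five-membered ring of three nitrogens and two carbons.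

The step drawn here, read from left to right, is a 1,3-dipolar cycloaddition of an azimine to an alkyne.

The saddle point, where the reacting atoms form a ring of five atoms, and the minima on both sides were optimised at B3LYP-D3(BJ)/def2-SVP. Every other level here is a single point on those optimised structures. How high is the barrier to that saddle point? What does the whole step come to? How far does each number differ from level to level?

Barriers are counted from the complex of the two partners; unless something else is named they are given in electronic energy, in the gas phase, at B3LYP-D3(BJ)/def2-SVP. The calculation gives the step a barrier of 13.6 kcal/mol in electronic energy above the complex of the two partners at B3LYP-D3(BJ)/def2-SVP in the gas phase. The whole step comes with a reaction energy of -53.7 kcal/mol in electronic energy between the minima at the two ends of the path at B3LYP-D3(BJ)/def2-SVP in the gas phase.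

A change of basis set comes next, and the step now has a barrier of 15.4 kcal/mol in electronic energy above the complex of the two partners at B3LYP-D3(BJ)/def2-TZVP//B3LYP-D3(BJ)/def2-SVP in the gas phase. The whole step here brings a reaction energy of -46.4 kcal/mol in electronic energy between the minima at the two ends of the path at B3LYP-D3(BJ)/def2-TZVP//B3LYP-D3(BJ)/def2-SVP in the gas phase. In electronic energy in the gas phase, the change from B3LYP-D3(BJ)/def2-SVP to B3LYP-D3(BJ)/def2-TZVP//B3LYP-D3(BJ)/def2-SVP raises the barrier, counted from the complex of the two partners, by 1.8 kcal/mol.

Then comes a change of functional. On its first basis set, the second functional gives the step a barrier of 16.0 kcal/mol in electronic energy above the complex of the two partners at ωB97X-D/def2-SVP//B3LYP-D3(BJ)/def2-SVP in the gas phase. For the whole step there is a reaction energy of -60.6 kcal/mol in electronic energy between the minima at the two ends of the path at ωB97X-D/def2-SVP//B3LYP-D3(BJ)/def2-SVP in the gas phase. In electronic energy in the gas phase, the change from B3LYP-D3(BJ)/def2-SVP to ωB97X-D/def2-SVP//B3LYP-D3(BJ)/def2-SVP raises the barrier, counted from the complex of the two partners, by 2.4 kcal/mol.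

Its next basis set gives the step a barrier of 18.1 kcal/mol in electronic energy above the complex of the two partners at ωB97X-D/def2-TZVP//B3LYP-D3(BJ)/def2-SVP in the gas phase. The whole step stands at a reaction energy of -53.1 kcal/mol in electronic energy between the minima at the two ends of the path at ωB97X-D/def2-TZVP//B3LYP-D3(BJ)/def2-SVP in the gas phase. In electronic energy in the gas phase, the change from B3LYP-D3(BJ)/def2-SVP to ωB97X-D/def2-TZVP//B3LYP-D3(BJ)/def2-SVP raises the barrier, counted from the complex of the two partners, by 4.5 kcal/mol.

One basis set remains, and with it the step shows a barrier of 17.5 kcal/mol in electronic energy above the complex of the two partners at ωB97X-D/6-311+G(d,p)//B3LYP-D3(BJ)/def2-SVP in the gas phase. The whole step then comes with a reaction energy of -53.3 kcal/mol in electronic energy between the minima at the two ends of the path at ωB97X-D/6-311+G(d,p)//B3LYP-D3(BJ)/def2-SVP in the gas phase. In electronic energy in the gas phase, the change from B3LYP-D3(BJ)/def2-SVP to ωB97X-D/6-311+G(d,p)//B3LYP-D3(BJ)/def2-SVP raises the barrier, counted from the complex of the two partners, by 3.9 kcal/mol.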